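`O=[C:4]=[CH:8]F.FC(F)(F)c1ccc([CH:2]=[O:3])cc1>>O=[C:4]1[C@@H:8](F)[C@@H:2](c2ccc(C(F)(F)F)cc2)[O:3]1`

`O=[C:4]=[CH:8]Cl.FC(F)(F)c1ccc([CH:2]=[O:3])cc1>>O=[C:4]1[C@H:8](Cl)[C@H:2](c2ccc(C(F)(F)F)cc2)[O:3]1`

Each of the two reactions drawn here, read from left to right, is a [2+2] cycloaddition of a ketene with a carbonyl compound to a beta-lactone.

The single change between the two structures is the halogen on C8: fluorine in the fluoro member, chlorine in the chloro member. In each member C8 also bears one hydrogen and is joined by a double bond to C4, the central ketene carbon, which carries the ketene oxygen. The partner is the same molecule in both members: a benzaldehyde with a trifluoromethyl group on the ring, para to the aldehyde group, whose carbon C2 is doubly bonded to O3. Two bonds form in each member, C8-C2 and C4-O3. C8-C4 drops to a single bond, and C2-O3 drops to a single bond. The halogen stands directly on a reacting atom: C8 is one end of the new C8-C2 bond and the neighbour of C4, the atom that takes up O3. Each product is a beta-lactone with a four-membered ring. The ring runs from O3 through C4 and C8 to C2 and back to O3; C4 bears the remaining oxygen as a carbonyl group, C8 bears the halogen and one hydrogen, and C2 bears one hydrogen and the aromatic ring with its trifluoromethyl group. The drawn products carry a defined configuration at C8 and at C2.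

The kind of energy and the level stay the same throughout: electronic energy, at B3LYP-D3(BJ)/def2-SVP; at 1.0 kcal/mol or less a gap counts as too close to call; each structure is the one optimised in the gas phase, with the solvent model added by a single-point calculation; for either member a barrier is the height above the separated molecules. The barriers in the gas phase are 7.7 kcal/mol for the fluoro member and 12.6 kcal/mol for the chloro member; the gap is 4.9 kcal/mol, and the lower barrier is the fluoro member's. In a conductor-like polarizable continuum model of toluene the calculation gives 8.1 kcal/mol for the fluoro member and 12.7 kcal/mol for the chloro member: the fluoro member has the lower barrier, by 4.6 kcal/mol. From the gas phase to the conductor-like model of toluene the fluoro member's barrier moves by +0.4 kcal/mol and the chloro member's by +0.1 kcal/mol; with its sign, as the chloro member's barrier less the fluoro member's, the gap reads +4.9 kcal/mol and then +4.6 kcal/mol: a move of 0.3 kcal/mol. Over 458 counted pairs, made of 356 reactions of this class, the median size of a barrier's move is 0.5 kcal/mol, that of a gap's move 0.3 kcal/mol; 0.7 kcal/mol or less is the move of eight gaps in ten; where the gap is called in the gas phase, in 335 pairs, the order holds in the conductor-like model of toluene in 318, turns in none and is too close to call in 17; this pair is one of those counted. For a further pair of this class, the gap in the conductor-like model of toluene is estimated as the gap in the gas phase, plus or minus 0.7 kcal/mol in eight cases of ten; a single barrier moves further, though by less than twice as much: 0.5 kcal/mol in the median against 0.3 kcal/mol; the 0.7 kcal/mol comes from the spread of the gaps' moves and says nothing of the error of the continuum model. With 0.3 kcal/mol, the move of this pair's gap lies within the allowance of 0.7 kcal/mol; and the order stands: the lower barrier is the fluoro member's in the gas phase and in the conductor-like model of toluene.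

How often such an estimate holds was counted on some computed cases of the class; for further cases it may hold less often.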